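`[CH:6]#[N+:4][S-:5].C[C:9]1=[CH:3]CCC1=O>>C[C@@:9]12C(=O)CC[C@@H:3]1[S:5][N:4]=[CH:6]2`

`FC(F)[C:6]#[N+:4][S-:5].C[C:9]1=[CH:3]CCC1=O>>C[C@:9]12C(=O)CC[C@H:3]1[S:5][N:4]=[C:6]2C(F)F`

Taken from left to right as drawn, each of the two reactions is a 1,3-dipolar cycloaddition of a nitrile sulfide to an alkene.

The hydrogen member and the difluoromethyl member share their alkene partner: a five-membered ring ketone with a methyl group on one carbon of its ring double bond. That double bond runs between C9, which bears the methyl group and stands next to the carbonyl carbon, and C3, which bears a hydrogen. On the left-hand side of each reaction, this ketone stands beside a nitrile sulfide, a chain of C6, N4 and S5 with a triple bond C6-N4, a formal positive charge on N4 and a formal negative charge on S5. The right-hand side of each reaction is a single bicyclic molecule: a new five-membered ring holding sulfur and nitrogen shares an edge with the ketone ring. Two bonds form, C6-C9 and S5-C3. C9-C3 drops to a single bond, C6-N4 goes from a triple to a double bond, and the formal charges are gone. The one group that differs sits on C6, an atom whose bonds change: a hydrogen in the hydrogen member, a difluoromethyl group in the difluoromethyl member. It stands on C6 on both sides of the reaction.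

Only the level changes; the reaction energies stay electronic and in the gas phase; lower means further towards the negative; at 1.0 kcal/mol or less apart, two reaction energies are too close to call; for both members the reaction energy is taken between the separate, relaxed molecules of the two sides, right-hand side less left-hand side; at neither level is a structure relaxed again: reactants and products stand as optimised at B3LYP-D3(BJ)/def2-SVP.

At B3LYP-D3(BJ)/def2-SVP, -40.2 kcal/mol is computed as the reaction energy of the hydrogen member, -45.5 kcal/mol as that of the difluoromethyl member; the difluoromethyl member's reaction energy is the lower of the two, by 5.3 kcal/mol.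

The hydrogen member has a reaction energy of -37.2 kcal/mol at B3LYP-D3(BJ)/def2-TZVP, the difluoromethyl member one of -40.0 kcal/mol: a difference of 2.8 kcal/mol, and the difluoromethyl member lies lower.

The difference, the difluoromethyl member's reaction energy less the hydrogen member's, is what a formal exchange would cost or give: the difluoromethyl member's reaction forwards together with the hydrogen member's backwards.

The hydrogen member's reaction energy shifts by +3.0 kcal/mol between B3LYP-D3(BJ)/def2-SVP and B3LYP-D3(BJ)/def2-TZVP; the difluoromethyl member's shifts by +5.5 kcal/mol; the difference was -5.3 kcal/mol and becomes -2.8 kcal/mol: a change of 2.5 kcal/mol.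

In this class, where 1,143 pairs of 638 reactions are counted, a pair's difference changes by a median of 0.5 kcal/mol, against 3.6 kcal/mol for a reaction energy alone, both as sizes; in eight pairs out of ten the change is 1.1 kcal/mol or less; of 887 pairs with a lower member at B3LYP-D3(BJ)/def2-SVP, that member is still the lower at B3LYP-D3(BJ)/def2-TZVP in 827, the other one in none, and the call is too close in 60; this pair was itself counted for the class.

If a further pair from the class is to be judged, no correction is applied: the difference at B3LYP-D3(BJ)/def2-SVP is taken over at B3LYP-D3(BJ)/def2-TZVP, and eight times out of ten that misses by 1.1 kcal/mol or less; of the 887 ranked pairs the ranking survives in 827; for a single reaction energy the median shift is 3.6 kcal/mol: at least twice a difference's 0.5 kcal/mol; what is measured is the change of level, not the error of either level.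

This pair: a change of 2.5 kcal/mol in the difference, outside the 1.1 kcal/mol that covers eight pairs in ten; at B3LYP-D3(BJ)/def2-SVP as at B3LYP-D3(BJ)/def2-TZVP, the lower reaction energy belongs to the difluoromethyl member.

How often such an estimate holds was counted on some computed cases of the class; for further cases it may hold less often.

The reaction energies are better taken from ωB97M-V/def2-TZVP, which on the same geometries gives -47.4 kcal/mol for the hydrogen member and -52.5 kcal/mol for the difluoromethyl member.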